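The bonds to be made and broken stand in the drawn step, `CCC(=O)c1ccc(/[C:3]([N:5]=[N+:4]=[N-:1])=[N:6]\C)cc1>>CCC(=O)c1ccc(-[c:3]2[n:5][n:4][n:1][n:6]2C)cc1`. As drawn, from left to right, this step is an azide-tetrazole ring closure. One bond forms, N6-N1, and the drawing shows none breaking. In the reactant, C3 carries a benzene ring, a single bond to N5 and a double bond to N6. Across the benzene ring from C3 stands a propanoyl group, whose ketone carbon and oxygen bear no labels. N5 opens the azide chain of three nitrogens, N5, N4 and N1, with a formal positive charge on N4 and a formal negative charge on the terminal N1. N6 is an imine nitrogen with a methyl group. The new bond joins the terminal azide nitrogen to this imine nitrogen. C3, N5, N4, N1 and N6 then make up a five-membered ring of one carbon and four nitrogens, and the formal charges are gone from the drawing. In a Kekulé drawing of the product, C3-N5 rises to a double bond, and N6-C3 and N5-N4 each drop to a single bond. N6 in the product is a ring nitrogen with three bonds, two inside the ring and one to its methyl group, and C3 links the new ring to the benzene ring. The level is B3LYP-D3(BJ)/def2-SVP throughout, and the kind of energy is electronic; a barrier is counted from the reactant at its lowest located minimum; a solvent model enters by single points alone, on the geometries optimised in the gas phase. This step's barrier is 13.1 kcal/mol in the gas phase and 12.8 kcal/mol in a conductor-like polarizable continuum model of toluene; that makes a shift of -0.3 kcal/mol. Looking at all 414 counted steps of this class, the median of the shifts is -0.6 kcal/mol, and -0.9 kcal/mol to -0.2 kcal/mol is the span of eight in ten; this step is one of the counted; it lies within that span. Should a further step of the class come up, the barrier in the gas phase less 0.6 kcal/mol serves as the estimate of the one in the conductor-like model of toluene, in most cases within 0.4 kcal/mol, the span's greatest distance from the median; the margin speaks of the shift alone and leaves open whether the continuum model is right; with 0.4 kcal/mol of margin on 0.6 kcal/mol, eight cases of ten share the sign of the shift, while its size runs from -0.9 kcal/mol to -0.2 kcal/mol. For the step at hand, 13.1 kcal/mol less 0.6 kcal/mol gives 12.5 kcal/mol; the barrier computed in the conductor-like model of toluene is 12.8 kcal/mol, a distance of 0.3 kcal/mol, inside the margin; with nothing taken off the gap would be the same, 0.3 kcal/mol.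

How often such an estimate holds was counted on some computed cases of the class; for further cases it may hold less often.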